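`C=[C:5](C)[N:1](N)[C:8](=O)[O:7]C`

The forecaster thought first of a four-membered arrangement of N1, C8, O7 and C5, in which a vinylic carbon would be handed from nitrogen to oxygen. The drawn structures say what has to change. In the reactant `C=[C:5](C)[N:1](N)[C:8](=O)[O:7]C`, N1 carries the propenyl carbon C5, an amino group and the carbamate carbon C8, and C8 carries the methoxy oxygen O7. On the product side stand two molecules, `C=[C:5](C)[O:7]C` and `N[N:1]=[C:8]=O`. Between the two pictures C5-O7 forms, N1-C5 breaks and C8-O7 breaks, while N1-C8 rises to a double bond.

The forecaster reasoned that substitution at such an unsaturated carbon from the front side would be intrinsically difficult. It thought that the alkene might help somewhat by accepting charge at its terminal methylene, but it argued that the propenyl group should offer nothing to stabilise that charge. The forecaster judged that the carbamate would give up its delocalisation and that a cumulene and two fragments should be costly to make. The expected barrier was very high. For the geometry, the forecaster pictured C8 as a centre that could readily become close to linear and isocyanate-like. It therefore expected C8-O7 to be strongly stretched, with the methoxy oxygen swinging toward C5. N1-C5 should, in the forecaster's view, be elongated less dramatically, because it thought that C5 would have to keep hold of both the departing nitrogen and the incoming oxygen within the tight ring. The forecaster concluded that a transition state with the isocyanate unit substantially formed, in a reaction it thought costly in energy, should be late.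

The RGD1 data set gives the saddle point and the energies: electronic energies at B3LYP-D3/TZVP in the gas phase, each side as the set optimised it, each molecule on its own. Ours, on the set's geometries, are the bond orders (Wiberg, IAO basis) and the IAO charges, at B3LYP-D3(BJ)/def2-SVP. The set assigned the saddle point to this reaction with a trained classifier, and it reports no path followed from it at a DFT level.

At the saddle point the reacting atoms form a ring of four atoms. The bond from the carbamate carbon to the methoxy oxygen comes up for inspection at once, and the optimised structure has a C8-O7 distance of 1.51 Å at the transition state. For this bond, the forecast of 2.05 Å for C8-O7 was 0.54 Å too long. The nitrogen to vinyl carbon bond is the second breaking bond, and here the calculation finds an N1-C5 distance of 2.00 Å. The forecast of 1.75 Å for N1-C5 was 0.25 Å too short. The new bond closes the ring with a C5-O7 distance of 1.72 Å.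

The bond orders describe the same picture in another measure. Among the breaking bonds, the bond order of N1-C5 at the transition state, 0.37, is smaller than that of C8-O7, 0.72. The forming bond shows a C5-O7 bond order of 0.54 at the transition state, and the bond that becomes part of the isocyanate shows an N1-C8 bond order of 1.43. Set against the change that each bond undergoes between reactant and products, N1-C5 has made 65% of its change in bond order, and C8-O7 has made 32% of its change in bond order. Accordingly, at the transition state, N1-C5 is further along than C8-O7. For the bond to oxygen at C5, C5-O7 has made 51% of its change in bond order at the transition state. Over the whole ring, on average the three forming and breaking bonds stand at 49% of their change in bond order, and the spread among the bonds is expressed by a synchronicity of 0.82 at the transition state. As to where the saddle point stands between the two sides: the blind forecast that the transition state would be late does not hold: this is a central transition state.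

The energies come next. The two products correspond to a 30.6 kcal/mol reaction energy. The back reaction, in which the enol ether and the amino isocyanate recombine, has a reverse barrier above the separate products that comes to 43.9 kcal/mol. In the forward direction the computed result is a 74.6 kcal/mol barrier above the reactant. On that height, the blind forecast of 80.0 kcal/mol for the barrier was 5.4 kcal/mol too high.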